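Which bonds change in the step `BrC=[C:4]=[O:2].CC(C)[C:8](C)=[C:6]=O>>CC(C)[C@@:8]1(C)/[C:4](=C/Br)[O:2][C:6]1=O`, and how high is its barrier?

Each reactant is a ketene: a middle carbon with a double bond to oxygen and a double bond to a second carbon. In `[O:2]=[C:4]=CBr` the middle carbon is C4. It holds O2, and its other neighbour is a carbon that carries one bromine and one hydrogen. In `C[C:8](=[C:6]=O)C(C)C` the middle carbon is C6. It holds an oxygen without a label, and its other neighbour is C8, which carries a methyl group and an isopropyl group. Neither C4, C6 nor C8 bears a hydrogen.

The product `CC(C)[C@:8]1(C)[C:6](=O)[O:2]/[C:4]1=C\Br` has a four-membered ring, and that ring is a lactone. Going round it, C8 is bonded to C4, C4 to O2, O2 to C6 and C6 to C8. C8 now carries four different groups: the methyl group, the isopropyl group and the two ring carbons. C4 keeps its double bond to the carbon with the bromine, and that carbon stands outside the ring. C6 keeps its double bond to the unlabelled oxygen, so C6 is the carbonyl carbon of the lactone. O2 ends with two single bonds, one to C4 and one to C6.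

Two bonds form. C8-C4 is the new bond between the carbon with the methyl and isopropyl groups and the middle carbon of the bromine-bearing ketene. C6-O2 is the new bond between the middle carbon of the alkyl ketene and the oxygen of the bromine-bearing ketene. In the same step, C8-C6 drops to a single bond and C4-O2 drops to a single bond. No bond breaks as drawn, no atom leaves, and no structure carries a formal charge.

No structure was relaxed in a solvent: each number there rests on single points at the gas-phase geometries and is set against the gas phase; energies are electronic, at B3LYP-D3(BJ)/def2-SVP, the barrier counted from the complex of the two partners; 0.5 kcal/mol or less counts as about the same. The calculation finds a barrier of 16.7 kcal/mol in the gas phase. With the conductor-like model, acetonitrile lowers the barrier by 8.8 kcal/mol; toluene lowers it by 4.6 kcal/mol. With SMD, acetonitrile lowers the barrier by 8.7 kcal/mol; toluene lowers it by 4.0 kcal/mol. The two continuum models part most for toluene: SMD gives a barrier 0.6 kcal/mol higher than the conductor-like model. Charges are IAO charges. The labelled atoms are C4 and O2 of the bromine-bearing ketene and C6 and C8 of the alkyl ketene; C8-C4 and C6-O2 form at them, and C8-C6 and C4-O2 drop to single bonds. At the transition state the labelled atoms bear 0.13 e more charge, signs aside, than at the reactant end of the path. In every 100 of the 2,962 steps computed alike whose labelled atoms bear over 0.10 e more charge, signs aside, at the transition state, acetonitrile in the conductor-like model lowers the barrier in 71, raises it in 9 and leaves it about the same in 20: this step belongs to the 71 with the lower barrier; in SMD acetonitrile lowers this step's barrier.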